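Which bonds have to be made, and which broken? Read them off the drawing: `COC[C:1]#[N+:9][N-:4][CH:5]=[CH2:8]>>COC[C:1]1=[N:9][N:4]=[CH:5][CH2:8]1`. As drawn, from left to right, this step is a 1,5-electrocyclisation of an N-vinyl nitrile imine. On the left you have an open chain: C1 is joined by a triple bond to N9, N9 to N4, and N4 to a vinyl group made of C5 and C8. N9 bears a positive formal charge and N4 a negative one. On the right you have a five-membered ring of C1, N9, N4, C5 and C8, with no formal charges. What is new? C1-C8 forms and closes that ring. What is gone? No bond is lost outright. C5-C8 drops to a single bond, N4-C5 rises to a double bond, and C1-N9 is a double bond on the right. What sits at the reacting atoms? C1 carries a methoxymethyl group, C5 one hydrogen and C8 two hydrogens.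

The geometries come from B3LYP-D3(BJ)/def2-SVP and stay the same at both levels; each reaction energy is taken between the reactant and the product, each at its lowest located minimum; the comparison is of electronic energies in the gas phase. This step's reaction energy reads -44.3 kcal/mol at M06-2X/def2-TZVP and -49.3 kcal/mol at ωB97M-V/def2-TZVP: a shift of -5.0 kcal/mol. For this class (133 counted steps), the median shift is -5.8 kcal/mol and eight of ten fall between -6.5 kcal/mol and -5.1 kcal/mol; this step is among those counted and lies over that span. For a further step of this class, take 5.8 kcal/mol off the value at M06-2X/def2-TZVP, and the result estimates its reaction energy at ωB97M-V/def2-TZVP, usually to within 0.7 kcal/mol, that span's farthest reach from its median; it is the shift's spread that the margin measures: how near either level comes to the true value is another matter. This step by the rule: -44.3 kcal/mol less 5.8 kcal/mol comes to -50.1 kcal/mol; at ωB97M-V/def2-TZVP the calculation gives -49.3 kcal/mol; the difference, 0.8 kcal/mol, is outside the margin.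

How often such an estimate holds was counted on some computed cases of the class; for further cases it may hold less often.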